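`C[C:3]#[N+:10][CH-:8]/[C:2](C)=[C:6](/C1OCCO1)[CH3:5]`

C5 is a methyl carbon on C6, and H5 is one of its hydrogens. C6 also carries the dioxolane ring and is double-bonded to C2, which bears a methyl group of its own. C8 links C2 to N10, and C3, on the other side of N10, bears a third methyl group. Formally, N10 is positive and C8 negative.

The step as drawn: `C[C:3]#[N+:10][CH-:8]/[C:2](C)=[C:6](/C1OCCO1)[CH3:5]>>C/[CH:3]=[N:10]/[CH:8]=[C:2](/C)[C:6](C1OCCO1)=[CH2:5]`.

As drawn, from left to right, this step is a [1,6] shift of hydrogen from a methyl group, cis to the dipole on the far carbon of the vinyl group, to the nitrile carbon of a C-vinyl nitrile ylide, giving a 2-azatriene.

H5-C5 breaks and H5-C3 forms, so H5 moves from one end of the chain to the other. Along the chain, C5-C6 rises to a double bond, C6-C2 drops to a single bond, C2-C8 rises to a double bond and C3-N10 drops from a triple to a double bond. The formal charges are gone in the product.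

Questions for me to work through: how stretched are the two bonds to H5 at the saddle point, do they change evenly, what charge does H5 carry across, and how high is the climb?

Geometry comes next. The optimised saddle point has a single imaginary frequency of 949i cm-1 and H5-C3 at 1.43 Å and H5-C5 at 1.29 Å at the transition state. For reference, the ends of the path have H5-C5 measuring 1.10 Å at the reactant end of the path and H5-C3 measuring 1.11 Å at the product end of the path.

Now the bonding, with one convention to note: the bond orders are of Wiberg's kind, in the IAO basis and the charges are IAO charges, at B3LYP-D3(BJ)/def2-SVP. How far has each bond to H5 come? H5-C3 has made 41% of its change in bond order at the transition state, and H5-C5 has made 42% of its change in bond order. H5-C5 and H5-C3 are about equally far along at the transition state. Along the chain, the calculation has a bond order of 1.24 for C5-C6 at the transition state, a bond order of 1.47 for C6-C2 and a bond order of 1.30 for C2-C8. Where on the path does this point lie? The saddle point is central, and along the path the bonds change in one stage.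

What about the charge on the moving hydrogen? The calculation has H5 with a charge of 0.13 e at the reactant end of the path and H5 with a charge of 0.12 e at the transition state. For the carbon giving up H5, the values are C5 with a charge of -0.39 e at the reactant end of the path and C5 with a charge of -0.35 e at the transition state. For the carbon receiving H5, they are C3 with a charge of -0.03 e at the reactant end of the path and C3 with a charge of 0.05 e at the transition state.

How high is the climb, then? Convention for the energies: the setting, unless another is named: electronic energy, ωB97M-V/def2-TZVP//B3LYP-D3(BJ)/def2-SVP, the gas phase, with a barrier measured from the reactant at its lowest located minimum. The calculation gives the step a barrier that comes to 14.8 kcal/mol above the reactant at its lowest located minimum, in electronic energy at ωB97M-V/def2-TZVP//B3LYP-D3(BJ)/def2-SVP in the gas phase.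

Where does the step end? The computed profile closes with a -26.5 kcal/mol reaction energy between the reactant and the product, each at its lowest located minimum, in electronic energy at ωB97M-V/def2-TZVP//B3LYP-D3(BJ)/def2-SVP in the gas phase.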